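Student: Which bonds change in this step, and how high is its barrier?

Tutor: Take the drawing first: `COC(=O)C[n:6]1[n:7][n:2][c:1](C)[n:8]1>>COC(=O)C[N-:6][N+:8]#[C:1]C.[N:7]#[N:2]`. On the left stands a five-membered ring of four nitrogens and one carbon. C1 is the only carbon in that ring, and it carries a methyl group. N6 carries a methylene group, and that methylene leads on to a methyl ester. The two substituents therefore sit on C1 and N6. Between those two atoms the ring runs two ways: through N8 alone on one side, and through N2 and N7 on the other. N2, N7 and N8 carry no group at all.

Now read the right side. The pair N7 and N2 stands apart as dinitrogen, `N#N`. Everything else stays in one chain, `C[C:1]#[N+:8][N-:6]CC(=O)OC`: the methyl group on C1, C1 joined to N8, N8 joined to N6, and N6 still holding the methylene and the ester. As drawn, N6 bears a formal negative charge and N8 a formal positive one.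

Which bonds have to go to get from left to right? N2 has to give up its link to C1, and N7 its link to N6. So C1-N2 breaks and N6-N7 breaks, and those two bonds are what free the pair from the ring. No bond forms between atoms that were apart: every link on the right already joined neighbours in the ring. The other changes are in bond order at two links that stay. N7-N2 is the triple bond of dinitrogen on the right, and C1-N8 is drawn as a triple bond in the chain. The methyl group, the methylene and the ester group are carried along untouched. All of this belongs to one step, with one saddle point between the ring and the two products.

How high is that barrier?

Each number in a solvent rests on single points at the gas-phase geometries, in electronic energy at B3LYP-D3(BJ)/def2-SVP, and is set against the gas phase; the barrier is counted from the minimum at the reactant end of the path; up to 0.5 kcal/mol counts as about the same. The calculation gives a barrier of 41.8 kcal/mol in the gas phase. The conductor-like model raises the barrier by 2.4 kcal/mol in acetonitrile and raises it by 1.4 kcal/mol in toluene. SMD raises the barrier by 3.7 kcal/mol in acetonitrile and raises it by 2.4 kcal/mol in toluene. Between the conductor-like model and SMD the barrier differs most for acetonitrile: by 1.3 kcal/mol, SMD's being the higher. By charge is meant the IAO charge. The labelled atoms are the ring atoms C1, N2, N6, N7 and N8 as drawn: C1-N2 and N6-N7 break, while C1-N8 and N7-N2 become the triple bonds of the two products. Signs aside, the labelled atoms bear 0.42 e less charge at the transition state than at the reactant end of the path. In every 100 steps computed alike whose labelled atoms bear over 0.10 e less charge, signs aside, at the transition state, acetonitrile in the conductor-like model lowers the barrier in 31, raises it in 34 and leaves it about the same in 35: this step belongs to the 34 with the higher barrier; in SMD acetonitrile raises this step's barrier.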